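Start with what the forecaster could see, and what it could not. It saw the two drawn reactants, `C/[CH:3]=[CH:1]/C` and `C[C:8](=[O:7])[O:4][OH:9]`, the two products, `C[C@H]1O[C@@H]1C` and `CC(=O)O`, and the bonds that change. It saw no energy, no length and no bond order of the calculation. You are in the same position for the next few minutes, so let us read the drawing with care.

What must happen? Partner A is `C/[CH:3]=[CH:1]/C`, which bears C1 and C3, and partner B is `C[C:8](=[O:7])[O:4][OH:9]`, which bears O4, H9, O7, C8 and O9. The oxygen O9 carries the hydrogen H9 and is joined to O4, which in turn is joined to the carbon C8. In the products O9 sits in a three-membered ring with two carbon atoms. C3-O9 forms and C1-O9 forms. O9-O4 breaks. O9-H9 breaks, and H9-O7 forms, so the hydrogen ends up on the other oxygen of the acid group. The double bonds C3-C1 and C8-O7 drop to single bonds, and C8-O4 rises to a double bond.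

Now the forecast. The forecaster reasoned that all of this happens in a single transition state with unequal progress of its events. It expected the transfer of the oxygen atom to be the demanding part and to go ahead of the rest. The shift of the hydrogen was thought to be cheap, and it was expected to be completed only beyond the transition state. From this the forecaster concluded that the peroxide bond should be clearly stretched at the saddle point. The bond from O9 to H9 should, it thought, stay close to an ordinary covalent bond with a slight lengthening. The forecaster argued that the two methyl groups would make the alkene a good nucleophile toward the oxygen. It also argued that the acetyl group would weaken the peroxide bond and would steady the negative charge that should build up on O4. A good nucleophile and a good oxygen donor should, in the forecaster's view, give a moderate barrier. For a strongly exothermic step with incomplete reorganisation of the bonds, it expected a transition state near the middle of the path.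

Where do the atoms stand at the saddle point? Take the peroxide bond. The optimised structures have O9-O4 measuring 1.43 Å at the reactant end of the path and O9-O4 measuring 1.84 Å at the transition state. On that length, the forecast of 1.87 Å for O9-O4 was 0.03 Å too long, which counts as a hit.

And the hydrogen? Here the calculation finds O9-H9 measuring 0.99 Å at the reactant end of the path and O9-H9 measuring 1.01 Å at the transition state. The forecast of 1.01 Å for O9-H9 was exactly right, which counts as a hit. Look across to the oxygen that receives it: H9-O7 at the transition state, 1.62 Å, is longer than O9-H9, 1.01 Å. The two new bonds to carbon appear as C3-O9 measuring 2.07 Å at the transition state and C1-O9 measuring 2.10 Å.

Lengths tell you where the atoms are; how much bonding has changed is a separate question. A word on terms: by bond order is meant the Wiberg bond order in the IAO basis, by charge the IAO charge, at B3LYP-D3(BJ)/def2-SVP. For the peroxide bond, O9-O4 has made 47% of its change in bond order at the transition state. For the ring bonds, C3-O9 has made 32% of its change in bond order, and C1-O9 has made 31% of its change in bond order. For the hydrogen, O9-H9 has made 10% of its change in bond order, and H9-O7 has made 16% of its change in bond order. In the sequence of events, along the path O9-H9 lags behind O9-O4, and along the path C3-O9 changes before H9-O7. Over all five bonds, on average the several forming and breaking bonds stand at 27% of their change in bond order at the transition state. Concerning the place of the saddle point on the path, the blind forecast that the transition state would be central does not hold: the saddle point is early.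

How high is the climb? You need a convention for that: the level is M06-2X/def2-TZVP//B3LYP-D3(BJ)/def2-SVP in the gas phase and the energies are given in electronic energy, unless something else is named; a barrier is counted from the complex of the two partners. Begin with what each molecule pays to reach its shape at the saddle point, counted from the molecules apart. In that analysis the 1.4 kcal/mol of electronic energy to distort partner A, the 27.0 kcal/mol of electronic energy to distort partner B and the electronic interaction energy of -17.9 kcal/mol between them add up to the barrier of 10.5 kcal/mol in electronic energy above the separated molecules at B3LYP-D3(BJ)/def2-SVP in the gas phase. The end of the path is reached with a reaction energy in electronic energy between the minima at the two ends of the path at M06-2X/def2-TZVP//B3LYP-D3(BJ)/def2-SVP in the gas phase that comes to -59.3 kcal/mol. Counted from the complex, the computed profile shows a barrier in electronic energy above the complex of the two partners at M06-2X/def2-TZVP//B3LYP-D3(BJ)/def2-SVP in the gas phase that comes to 30.0 kcal/mol. Set against this number, the blind forecast of 14.0 kcal/mol for the barrier in electronic energy above the complex of the two partners at M06-2X/def2-TZVP//B3LYP-D3(BJ)/def2-SVP in the gas phase was 16.0 kcal/mol too low. M06-2X/def2-TZVP puts the barriers of this class too high, and here B3LYP-D3(BJ)/def2-SVP happens to be the better guide: in the gas phase it gives this step an electronic barrier of 17.1 kcal/mol above the complex of the two partners.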